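On seeing `[H]/N=[C:5]1\[C:1](=O)[CH2:6][CH2:9]1`, the forecaster thought of a four-membered ring that should come apart across its middle. The drawn structures say what has to happen. C1 carries the carbonyl oxygen and C5 carries the imine nitrogen, and these two carbons are joined to each other. C6 and C9 are the two methylene carbons, also joined to each other. C1-C5 breaks and C6-C9 breaks, and the ring gives `[CH2:6]=[C:1]=O` from C1 and C6 and `[CH2:9]=[C:5]=N` from C5 and C9.

Which of the two bonds would give way more readily? The forecaster reasoned that a fully even opening should be disfavoured by symmetry, so that the two bonds would stretch unevenly. It reasoned that C1-C5 should be the weaker bond, since it was thought to join two carbons whose neighbouring carbonyl and imine groups repel each other. The forecaster argued that the ends left by this cleavage would develop smoothly toward the two products. The forecaster mistakenly pictured nothing at the methylene carbons that could support a partial cleavage of C6-C9, though the carbonyl beside C6 and the imine beside C9 can stabilise the developing ends, and on that mistaken premise it reasoned that this bond would stay the less stretched. It expected both bonds to be stretched at the saddle point, C1-C5 the longer and C6-C9 the shorter.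

How costly would the step be? The forecaster reasoned that two single bonds would be given up and that the two products should lie above the ring in energy. It thought that the conjugation of the fragments and the parting of the adjacent carbonyl and imine groups would take something off the cost. The forecaster judged that both bonds would be partly stretched and the product shapes only partly formed, so that the transition state should stand midway, and its guess was central.

What does the methylene bond look like in the optimised structures? The ring begins with a C6-C9 distance of 1.56 Å at the reactant end of the path, and the saddle point has a C6-C9 distance of 2.55 Å at the transition state. On this distance, the forecast of 2.00 Å for C6-C9 is 0.55 Å shorter than the calculated value.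

And the bond between the two carbons that bear the heteroatoms? The calculation finds a C1-C5 distance of 1.54 Å at the reactant end of the path and then a C1-C5 distance of 1.67 Å at the transition state. The forecast of 2.15 Å for C1-C5 is 0.48 Å longer than the calculated value.

How do the two bonds move at the top of the path? The saddle point has a single imaginary frequency of 498i cm-1. Within that motion, of the stretching of the two breaking bonds in the imaginary mode, C1-C5 makes up 74%.

What does the climb cost? A convention comes before the value: energies are given in electronic energy at ωB97M-V/def2-TZVP//B3LYP-D3(BJ)/def2-SVP in the gas phase, unless something else is named, and a barrier is counted from the minimum at the reactant end of the path. The opening of the ring comes out with a barrier of 68.9 kcal/mol in electronic energy above the minimum at the reactant end of the path at ωB97M-V/def2-TZVP//B3LYP-D3(BJ)/def2-SVP in the gas phase. For the height, the blind forecast of 48.0 kcal/mol for the barrier in electronic energy above the minimum at the reactant end of the path at ωB97M-V/def2-TZVP//B3LYP-D3(BJ)/def2-SVP in the gas phase lies 20.9 kcal/mol under the calculated value. The step as a whole has a 25.1 kcal/mol reaction energy in electronic energy between the minima at the two ends of the path at ωB97M-V/def2-TZVP//B3LYP-D3(BJ)/def2-SVP in the gas phase.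

How far along does the saddle point stand? One definition is needed: by bond order is meant the Wiberg bond order in the IAO basis, by charge the IAO charge, at B3LYP-D3(BJ)/def2-SVP. By that count, C6-C9 has covered 67% of the way to its product bond order at the transition state, while C1-C5 has covered 30% of the way to its product bond order. Across the pair, the two breaking bonds have made 48% of their change in bond order on average. Regarding its place on the path, the blind forecast that the transition state would be central holds: this is a central transition state.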